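The reaction `O=c1o[cH:5][cH:4][cH:9][cH:6]1.CCOC(=O)/[CH:7]=[CH:1]/C>>CCOC(=O)[C@@H:7]1[C@H:6]2C(=O)O[C@H:5]([CH:4]=[CH:9]2)[C@H:1]1C` calls for two bonds to be made, C6-C7 and C5-C1, and for no link between two atoms to be broken. The step drawn here, read from left to right, is a Diels-Alder reaction of a 2-pyrone with an alkene. The left side holds two molecules. The pyrone `O=c1[cH:6][cH:9][cH:4][cH:5]o1` is a ring of five carbons and one oxygen, with an exocyclic carbonyl oxygen on the ring carbon bonded to the ring oxygen. The alkene `C/[CH:1]=[CH:7]/C(=O)OCC` is ethyl crotonate, a trans double bond with a methyl group at one end and an ethyl ester group at the other. In the pyrone, C5 is the ring carbon bonded to the ring oxygen, C6 is the ring carbon bonded to the carbonyl carbon, and C4 and C9 link these two in the sequence C5, C4, C9, C6. In the alkene, C7 bears the ester group and C1 bears the methyl group. Each of C1, C5, C6 and C7 carries one hydrogen. The right side holds a single molecule, the bicyclic lactone `CCOC(=O)[C@H:7]1[C@H:1](C)[C@H:5]2[CH:4]=[CH:9][C@@H:6]1C(=O)O2`. C7-C1 drops to a single bond. Within the former pyrone ring, C4-C5 drops to a single bond, C6-C9 drops to a single bond, and C9-C4 rises to a double bond. C5 and C6 are now bridgeheads joined by three two-atom bridges: C4 with C9, C1 with C7, and the ring oxygen with the carbonyl carbon. The product is drawn with a defined configuration at C1, C5, C6 and C7. One set of geometries, optimised at B3LYP-D3(BJ)/def2-SVP, serves both levels; a reaction energy is the difference between the separate, relaxed molecules of the two sides; the comparison is of electronic energies in the gas phase. This step's reaction energy reads -24.5 kcal/mol at M06-2X/def2-TZVP and -28.6 kcal/mol at ωB97M-V/def2-TZVP: a shift of -4.1 kcal/mol. Within the class, over 317 counted steps, the median shift is -4.1 kcal/mol, with eight of ten between -4.7 kcal/mol and -3.5 kcal/mol; this step is among those counted and lies inside that span. For a further step of this class, the estimate of the reaction energy at ωB97M-V/def2-TZVP is the value at M06-2X/def2-TZVP less 4.1 kcal/mol, allowing 0.6 kcal/mol, as far as that span reaches from the median; that margin is on the change of level alone. On this step -24.5 kcal/mol less 4.1 kcal/mol gives -28.6 kcal/mol, which is the value computed at ωB97M-V/def2-TZVP to the tenth.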